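For the step `C1CC[CH:8]=[N+:6]([O-:7])C1.CC[C:5]#[C:4]C>>CC[C:5]1=[C:4](C)[O:7][N:6]2CCCC[C@@H:8]21`, how high does the saddle point stand above the separated molecules, and how far does that barrier differ from one level of theory to another?

Two bonds have to be made, C8-C5 and O7-C4. C8-N6 drops to a single bond, and C5-C4, a triple bond in `C[C:4]#[C:5]CC`, ends as a double bond in `CC[C:5]1=[C:4](C)[O:7][N:6]2CCCC[C@H:8]12`. C8 and N6 belong to the six-membered ring of `[O-:7][N+:6]1=[CH:8]CCCC1`, where O7 is bonded to N6, with a formal positive charge on N6 and a formal negative charge on O7. In the alkyne, C4 carries the methyl group and C5 the ethyl group. The step drawn here, read from left to right, is a 1,3-dipolar cycloaddition of a nitrone to an alkyne.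

At the saddle point the reacting atoms C8, N6, O7, C4 and C5 form a ring. That saddle point and the minima on both sides were optimised at B3LYP-D3(BJ)/def2-SVP in the gas phase, and every other level here is a single point on those structures.

What, then, is the height of the saddle point, what energy does the step release, and what does each level say? What follows is electronic energy at B3LYP-D3(BJ)/def2-SVP in the gas phase, with each barrier counted from the separated molecules, wherever nothing else is named. The calculation gives a 6.8 kcal/mol barrier at B3LYP-D3(BJ)/def2-SVP in the gas phase, in electronic energy, above the separated molecules and a reaction energy of -45.6 kcal/mol at B3LYP-D3(BJ)/def2-SVP in the gas phase, in electronic energy, between the separate, relaxed molecules of the two sides.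

The single points come in turn, one functional family after another and one basis set after another. The opening single point comes out with a 15.4 kcal/mol barrier at B3LYP/6-31G(d)//B3LYP-D3(BJ)/def2-SVP in the gas phase, in electronic energy, above the separated molecules and a reaction energy of -37.4 kcal/mol at B3LYP/6-31G(d)//B3LYP-D3(BJ)/def2-SVP in the gas phase, in electronic energy, between the separate, relaxed molecules of the two sides. How far does this stand from the starting barrier? Set against B3LYP-D3(BJ)/def2-SVP, B3LYP/6-31G(d)//B3LYP-D3(BJ)/def2-SVP raises the barrier, counted from the separated molecules, by 8.6 kcal/mol; both barriers are in electronic energy in the gas phase.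

Next comes an 11.8 kcal/mol barrier at B3LYP-D3(BJ)/def2-TZVP//B3LYP-D3(BJ)/def2-SVP in the gas phase, in electronic energy, above the separated molecules, beside a reaction energy of -37.8 kcal/mol at B3LYP-D3(BJ)/def2-TZVP//B3LYP-D3(BJ)/def2-SVP in the gas phase, in electronic energy, between the separate, relaxed molecules of the two sides. What is the shift this time? Set against B3LYP-D3(BJ)/def2-SVP, B3LYP-D3(BJ)/def2-TZVP//B3LYP-D3(BJ)/def2-SVP raises the barrier, counted from the separated molecules, by 5.0 kcal/mol; both barriers are in electronic energy in the gas phase.

The third single point yields a 9.0 kcal/mol barrier at M06-2X/6-31G(d)//B3LYP-D3(BJ)/def2-SVP in the gas phase, in electronic energy, above the separated molecules and a reaction energy of -52.0 kcal/mol at M06-2X/6-31G(d)//B3LYP-D3(BJ)/def2-SVP in the gas phase, in electronic energy, between the separate, relaxed molecules of the two sides. And the shift here? Set against B3LYP-D3(BJ)/def2-SVP, M06-2X/6-31G(d)//B3LYP-D3(BJ)/def2-SVP raises the barrier, counted from the separated molecules, by 2.2 kcal/mol; both barriers are in electronic energy in the gas phase.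

Its partner in that family brings a 13.4 kcal/mol barrier at M06-2X/def2-TZVP//B3LYP-D3(BJ)/def2-SVP in the gas phase, in electronic energy, above the separated molecules and a reaction energy of -44.1 kcal/mol at M06-2X/def2-TZVP//B3LYP-D3(BJ)/def2-SVP in the gas phase, in electronic energy, between the separate, relaxed molecules of the two sides. How large is this shift? Set against B3LYP-D3(BJ)/def2-SVP, M06-2X/def2-TZVP//B3LYP-D3(BJ)/def2-SVP raises the barrier, counted from the separated molecules, by 6.6 kcal/mol; both barriers are in electronic energy in the gas phase.

The final single point returns an 11.6 kcal/mol barrier at ωB97M-V/def2-TZVP//B3LYP-D3(BJ)/def2-SVP in the gas phase, in electronic energy, above the separated molecules and a reaction energy of -47.5 kcal/mol at ωB97M-V/def2-TZVP//B3LYP-D3(BJ)/def2-SVP in the gas phase, in electronic energy, between the separate, relaxed molecules of the two sides. One shift remains to be stated. Set against B3LYP-D3(BJ)/def2-SVP, ωB97M-V/def2-TZVP//B3LYP-D3(BJ)/def2-SVP raises the barrier, counted from the separated molecules, by 4.8 kcal/mol; both barriers are in electronic energy in the gas phase.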